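`CC[CH:8]=[C:2]=O.CC(C)[C:4](C)=[C:6]=O`

An ethyl group and a hydrogen sit on C8, and a methyl group and an isopropyl group sit on C4, in the reaction as drawn: `CC[CH:8]=[C:2]=O.CC(C)[C:4](C)=[C:6]=O>>CC[C@H:8]1[C:2](=O)[C@:4](C)(C(C)C)[C:6]1=O`. The step drawn here, read from left to right, is a [2+2] cycloaddition of two ketenes to a cyclobutane-1,3-dione.

What does each molecule bring? The ketene with the ethyl group has four carbon atoms. Its C8 is doubly bonded to C2, and C2 is doubly bonded to an oxygen and carries no further group. The ketene with the isopropyl group has six carbon atoms. Its C4 is doubly bonded to C6, and C6 is likewise doubly bonded to an oxygen and carries no further group. C8 therefore bears one hydrogen and one carbon group, while C4 bears two carbon groups and no hydrogen.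

Which bonds change, and between which atoms? Two bonds form: C8-C6 and C2-C4. Each joins the substituted carbon of one ketene to the carbonyl carbon of the other. C8-C2 drops to a single bond, and C4-C6 drops to a single bond. Each carbon-oxygen double bond is drawn on both sides of the arrow. No atom is lost: all ten carbons and both oxygens of the two ketenes stand in the product.

What is new in the product? A four-membered carbon ring is new, and in it C2 and C6 are joined through C8 on one side and through C4 on the other. C2 and C6 each now bear a ring ketone oxygen. C8 keeps its ethyl group and hydrogen, and C4 keeps its methyl and isopropyl groups, and each of these two atoms is now drawn as a stereocentre.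

Barriers from the separated molecules, in electronic energy, in the gas phase, on geometries optimised at B3LYP-D3(BJ)/def2-SVP. 16.9 kcal/mol at B3LYP-D3(BJ)/def2-SVP, 20.3 kcal/mol at B3LYP-D3(BJ)/def2-TZVP: this step's barrier moves by +3.4 kcal/mol between the two. Of its class 99 steps are computed alike: for them that move has a median of +3.0 kcal/mol, and eight of ten lie between +1.7 kcal/mol and +4.0 kcal/mol: this step lies inside that span. In eight of ten or more of these steps the class's median, added to the barrier at B3LYP-D3(BJ)/def2-SVP, gave the barrier at B3LYP-D3(BJ)/def2-TZVP to within 1.3 kcal/mol: on a next step of the class computed alike allow for that much. On this step itself 16.9 kcal/mol with the median added gives 19.9 kcal/mol, 0.4 kcal/mol from the 20.3 kcal/mol at B3LYP-D3(BJ)/def2-TZVP: within that allowance; taken as it is, the barrier at B3LYP-D3(BJ)/def2-SVP misses that at B3LYP-D3(BJ)/def2-TZVP by 3.4 kcal/mol; this step is itself among the 99 steps counted.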